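Each carbon of the triple bond in `C[C:8]#[C:2]C`, C8 and C2, carries one methyl group, and the two ends of the alkyne are alike as drawn. In `CCO[BH:1]OCC` the boron atom B1 carries two ethoxy groups, each attached through its oxygen, and the hydrogen H1. The reaction as drawn is `C[C:8]#[C:2]C.CCO[BH:1]OCC>>CCO[B:1](OCC)/[C:8](C)=[CH:2]/C`. As drawn, from left to right, this step is a hydroboration of an alkyne by a free monomeric borane, boron and hydrogen adding to one side over four centres. Two bonds form: C8-B1 joins the boron atom to one alkyne carbon, and C2-H1 joins the hydrogen to the other. One bond breaks, B1-H1, and H1 passes from boron to C2. The triple bond C8-C2 becomes a double bond. In the product `CCO[B:1](OCC)/[C:8](C)=[CH:2]/C`, C8 bears the diethoxyboryl group and a methyl group, C2 bears the former H1 and a methyl group, and B1 and H1 stand cis across the new double bond. Gas phase, electronic energies, barriers from the separated molecules; the geometries come from B3LYP-D3(BJ)/def2-SVP. -8.4 kcal/mol: by so much this step's barrier moves from B3LYP/def2-SVP, 39.4 kcal/mol, to B3LYP-D3(BJ)/def2-SVP, 31.0 kcal/mol. Among the 126 steps of its class computed alike the median move is -6.3 kcal/mol; between -8.4 kcal/mol and -5.3 kcal/mol lie eight of ten: this step lies at the lower edge of that span. What carries over to a next step computed alike is the barrier at B3LYP/def2-SVP plus the class's median, with an allowance of 2.1 kcal/mol, as an estimate of the barrier at B3LYP-D3(BJ)/def2-SVP: eight of ten or more of the steps counted came within the allowance. This step's own barriers, 39.4 kcal/mol at B3LYP/def2-SVP and 31.0 kcal/mol at B3LYP-D3(BJ)/def2-SVP, differ by 8.4 kcal/mol; the sum comes to 33.1 kcal/mol with the median, 2.1 kcal/mol away: within the allowance. This step is itself among the 126 steps counted.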